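In `O=[C:4]1[O:6][C@H:8]2[CH:11]=[CH:1][C@:5]1(F)[C:2](C1CC1)=[CH:9]2` a fluorine sits on the bridgehead C5, which also carries the carbonyl carbon C4. A cyclopropyl group sits on C2, the neighbour of C5 that is double-bonded to C9. The other bridgehead, C8, holds a hydrogen and the ring oxygen O6, and O6 links back to C4.

What does the drawing change? The step is drawn as `O=[C:4]1[O:6][C@H:8]2[CH:11]=[CH:1][C@:5]1(F)[C:2](C1CC1)=[CH:9]2>>O=[C:4]=[O:6].F[c:5]1[cH:1][cH:11][cH:8][cH:9][c:2]1C1CC1`. Two bonds break, C5-C4 and C8-O6, so the bridge leaves as carbon dioxide and the carbocycle remains as the benzene ring of `Fc1ccccc1C1CC1`. The step drawn here, read from left to right, is a retro-Diels-Alder loss of carbon dioxide from the bicyclic adduct of a 2-pyrone and an alkyne.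

What might one foresee from these structures? The forecaster reasoned that two gains should carry the step forward, a very stable small molecule and a benzene ring. The forecaster thought the fluorine on C5 would ease the stretching of C5-C4. The forecaster judged the barrier to be thermally accessible. The forecaster expected a strongly downhill reaction energy since two good pi systems would form.

How high is the climb, then? Energies are given in electronic energy at ωB97M-V/def2-TZVP//B3LYP-D3(BJ)/def2-SVP in the gas phase, unless something else is named, and a barrier is counted from the reactant at its lowest located minimum. In the calculation the step crosses a 16.8 kcal/mol barrier in electronic energy above the reactant at its lowest located minimum at ωB97M-V/def2-TZVP//B3LYP-D3(BJ)/def2-SVP in the gas phase. For the height of this climb, the blind forecast of 27.0 kcal/mol for the barrier in electronic energy above the reactant at its lowest located minimum at ωB97M-V/def2-TZVP//B3LYP-D3(BJ)/def2-SVP in the gas phase lies 10.2 kcal/mol over the calculated value.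

What becomes of that number when the kind of energy changes? Zero-point energy comes in next, with a 15.1 kcal/mol barrier in electronic energy with zero-point energy above the reactant at its lowest located minimum at ωB97M-V/def2-TZVP//B3LYP-D3(BJ)/def2-SVP in the gas phase as the result. Enthalpy gives a 15.3 kcal/mol barrier in enthalpy above the reactant at its lowest located minimum at ωB97M-V/def2-TZVP//B3LYP-D3(BJ)/def2-SVP in the gas phase. The harmonic free energy comes to a 14.3 kcal/mol barrier in free energy (harmonic, 1 atm) above the reactant at its lowest located minimum at ωB97M-V/def2-TZVP//B3LYP-D3(BJ)/def2-SVP in the gas phase. Treating the low modes after Grimme gives a 14.7 kcal/mol barrier in free energy (low modes after Grimme, 1 atm) above the reactant at its lowest located minimum at ωB97M-V/def2-TZVP//B3LYP-D3(BJ)/def2-SVP in the gas phase. The standard state of a free energy is the reference concentration of each dissolved species, the amount per volume to which its free energy is referred. On that footing the harmonic free energy stands at a 14.3 kcal/mol barrier in free energy (harmonic, 1 M) above the reactant at its lowest located minimum at ωB97M-V/def2-TZVP//B3LYP-D3(BJ)/def2-SVP in the gas phase. With the low modes after Grimme it stands at a 14.7 kcal/mol barrier in free energy (low modes after Grimme, 1 M) above the reactant at its lowest located minimum at ωB97M-V/def2-TZVP//B3LYP-D3(BJ)/def2-SVP in the gas phase.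

What happens when the geometries stay and the level changes? The barrier in electronic energy above the reactant at its lowest located minimum in the gas phase, always with the saddle point and the minima on both sides as optimised at B3LYP-D3(BJ)/def2-SVP, comes to 13.0 kcal/mol at B3LYP-D3(BJ)/def2-SVP, 12.6 kcal/mol at B3LYP-D3(BJ)/6-31G(d), 14.2 kcal/mol at PBE0-D3(BJ)/def2-TZVP, 17.6 kcal/mol at ωB97X-D/def2-SVP and 16.8 kcal/mol at ωB97M-V/def2-TZVP. Each of the other levels can be set against the geometry's own. Taking them in turn, set against B3LYP-D3(BJ)/def2-SVP, B3LYP-D3(BJ)/6-31G(d)//B3LYP-D3(BJ)/def2-SVP moves the barrier, counted from the reactant at its lowest located minimum, by 0.4 kcal/mol, which counts as about the same, both in electronic energy in the gas phase. Next, set against B3LYP-D3(BJ)/def2-SVP, PBE0-D3(BJ)/def2-TZVP//B3LYP-D3(BJ)/def2-SVP raises the barrier, counted from the reactant at its lowest located minimum, by 1.2 kcal/mol, both in electronic energy in the gas phase. Last, set against B3LYP-D3(BJ)/def2-SVP, ωB97X-D/def2-SVP//B3LYP-D3(BJ)/def2-SVP raises the barrier, counted from the reactant at its lowest located minimum, by 4.6 kcal/mol, both in electronic energy in the gas phase.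

Where does the step lead? The path closes with a reaction energy of -49.4 kcal/mol in electronic energy between the minima at the two ends of the path at ωB97M-V/def2-TZVP//B3LYP-D3(BJ)/def2-SVP in the gas phase. The step shows a reaction energy of -55.1 kcal/mol in electronic energy between the minima at the two ends of the path at B3LYP-D3(BJ)/def2-SVP in the gas phase. It also has a reaction energy of -46.5 kcal/mol in electronic energy between the separate, relaxed molecules of the two sides at ωB97M-V/def2-TZVP//B3LYP-D3(BJ)/def2-SVP in the gas phase. The blind forecast of -50.0 kcal/mol for the reaction energy in electronic energy between the separate, relaxed molecules of the two sides at ωB97M-V/def2-TZVP//B3LYP-D3(BJ)/def2-SVP in the gas phase lies 3.5 kcal/mol under the calculated value.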